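What is meant by the barrier of the step `n1c(n[nH]n1)-c1c[n:3]c2c(c1)cc(F)cc2F.[CH2:1]([Br:2])c1ccc(F)cc1>>c1[n+:3](c2c(cc(cc2F)F)cc1-c1n[nH]nn1)[CH2:1]c1ccc(F)cc1.[Br-:2]`, and how high is it?

Two bonds change: N3-C1 forms and C1-Br2 breaks. The step is a substitution of halide by the ring nitrogen of a pyridine-type ring. N3 is the ring nitrogen of the substrate, and C1 is the methylene carbon of the fluorobenzyl bromide, bonded to Br2 and to a fluorinated benzene ring. In the product N3 carries a formal positive charge and is bonded to C1, and Br2 stands alone as bromide. Several numbers can be quoted for the one saddle point of this step. In which kind of energy is the barrier given, and from which zero is it counted?

For the reference value, the measure is gas-phase electronic energy, from the isolated molecules, except where stated. The neural network potential OrbMol v2 yielded energies and geometries. In the calculation this step has a 30.5 kcal/mol barrier, in electronic energy, above the separated molecules. The path was followed from a single initial conformer.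

Now the kind of energy, from the bare electronic energy to free energy with low modes treated after Grimme. That treatment places each vibration between an oscillator and a free rotor, and the softer the vibration, the closer it stands to the rotor. How does the barrier respond to this change of kind? Free energy (298 K and 1 atm, low modes after Grimme) in place of electronic energy raises the barrier from the separated molecules by 14.7 kcal/mol. For the same saddle point the calculation then reports a 45.2 kcal/mol barrier, in free energy, above the separate molecules.

Next comes the zero of the count: what happens to the figure when the two partners are taken as one assembly? The electronic barrier is 6.4 kcal/mol higher from the complex of both partners than from the separate molecules. On that zero this step has a 36.9 kcal/mol barrier, in electronic energy, above the complex of both partners. Its free-energy counterpart is a 38.5 kcal/mol barrier, in free energy, above the complex of both partners. The potential was fitted to ωB97M-V with def2-TZVPD.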